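Start with the rings and how they are joined: `c1(=S)[nH:1][c:2]([c:5](Cc2c3c(cccc3)ccc2O)c([nH]1)=O)-[c:7]1[c:6]([Cl:4])ccc[cH:3]1`, compound P, has a six-membered ring holding two nitrogens, N1 among them, tied by the single bond C7-C2 to a benzene ring. That six-membered ring also carries a carbonyl oxygen and a thiocarbonyl sulfur, and its methylene arm leads to a naphthalene with a hydroxyl group. Each shows a turn around the bond linking two aromatic rings, through the plane. Your one-line question was this: how do the barriers rank? Before the answer, a word on where the figures come from. Both energies and geometries were taken from the neural network potential OrbMol v2. We take each molecule the same way: first the substituents, then the pairs of atoms that pass each other, then the angles.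

Next to the axis of compound P, C6 bears a chlorine, C3 bears a hydrogen, C5 bears a methylene carbon and N1 bears a hydrogen. At the saddle point C6 of compound P faces N1 and C3 faces C5. Where C6 of compound P passes N1, the nearest approach is Cl4···H1 at 2.04 Å. At the saddle point the angle between the two ring planes of compound P comes to 3°; it is about 70° in the form it leaves and about 75° in the form it reaches.

The second drawing, `N(c1cccc2ccccc21)C[CH2:12][n:14]1cn[cH:9][c:13]1-[c:16]1[cH:11]cc(O)c[c:10]1Cl`, compound Q, links a five-membered ring with two nitrogens to a benzene ring through the single bond C13-C16. The benzene ring also carries a hydroxyl group, and N14 leads through a chain of two methylene groups to an amine nitrogen on a naphthalene. Of the four atoms beside the axis of compound Q, C9 bears a hydrogen, N14 bears a methylene carbon, C11 bears a hydrogen and C10 bears a chlorine. In the flat form of compound Q N14 lines up with C11, and C9 with C10. On the edge where N14 of compound Q faces C11, the closest contact at the saddle point is H12···H11 at 1.80 Å. In the form it leaves the twist about C13-C16 of compound Q is about 60°, at the transition state 15°, in the form it reaches about 50°.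

The third drawing, `c12[c:17](cccc1)[c:21](-[c:18]1[n:20](c(-c3ccc(OCc4ccccc4)cc3)c[cH:25]1)[CH2:23]C(N/C(=N/[H])N)=O)[cH:19]s2`, compound R, joins a five-membered ring with one nitrogen to a thiophene ring, itself fused to a benzene ring, through the single bond C18-C21. The methylene on N20 continues to a carbonyl group and a guanidine, and the other carbon beside N20 carries a phenyl ring with a benzyloxy group. Of the four atoms beside the axis of compound R, C17 belongs to a fused ring, C19 bears a hydrogen, N20 bears a methylene carbon and C25 bears a hydrogen. At the saddle point N20 of compound R faces C19 and C25 faces C17. Where N20 of compound R passes C19, the nearest approach is H23···H19 at 1.95 Å. The angle between the two ring planes of compound R goes from about 45° in the form it leaves to 3° in the transition state and to about 55° in the form it reaches. A turn about C23-N20 of compound R comes with the motion.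

With the geometry read, we can turn to the climb itself.

Values are gas-phase electronic energy, counted from the starting form. The first ring pair passes through a saddle point 17.7 kcal/mol above the start for compound P. A single starting conformer stands behind each barrier. The end of compound P lies at 0.1 kcal/mol against the start, which counts as level. Next comes a climb of 12.4 kcal/mol to the saddle point for compound Q. Counted from the start, the final form of compound Q is 2.9 kcal/mol higher. The last ring pair crosses a 7.0 kcal/mol barrier for compound R, and the end of compound R lies 1.5 kcal/mol above the start.

Now your question has its answer. Ranked by rising barrier: compound R, compound Q, compound P. Hold that order together with the three drawings. These are different molecules, so a gap in barrier need not come from the axis alone. The path taken matters as well. Each molecule has one computed saddle point here, and more may exist. Finally, a word on the energy scale behind all these figures. The potential approximates ωB97M-V in def2-TZVPD.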